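`N#C[C:5]1=[C:2](C#N)[C@H:6]2[CH2:3][CH2:11][C@@H:7]1[CH:4]=[C:9]2c1cccc(Cl)c1`

Which bonds at C6, C7, C3 and C11 have to be broken and made in `N#C[C:5]1=[C:2](C#N)[C@H:6]2[CH2:3][CH2:11][C@@H:7]1[CH:4]=[C:9]2c1cccc(Cl)c1>>N#C[c:5]1[c:2](C#N)[cH:6][c:9](-c2cccc(Cl)c2)[cH:4][cH:7]1.[CH2:3]=[CH2:11]`, and what stands on each side?

The step drawn here, read from left to right, is a retro-Diels-Alder loss of an alkene from a bicyclooctadiene to an arene.

The bonds C6-C3 and C7-C11 break, and no two atoms that are unbonded in the reactant become bonded in the products. C11-C3, a single bond in the reactant, rises to a double bond in the second product, ethene, `C=C`.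

The reactant `N#C[C:2]1=[C:5](C#N)[C@H:7]2[CH:4]=[C:9](c3cccc(Cl)c3)[C@@H:6]1[CH2:3][CH2:11]2` has C6 and C7 as its two bridgehead carbons, each bonded to three carbons and one hydrogen. Three bridges of two carbons join them, and each pair of bridges closes a six-membered ring. One bridge is made of the methylene groups C3 and C11, with C3 on C6 and C11 on C7. Another is the double bond C2-C5, with C2 on C6 and C5 on C7, and each of these two carbons carries a cyano group. The remaining bridge is the double bond C4-C9, with C9 on C6 and C4 on C7. C9 carries a phenyl ring with a chlorine in the meta position, and C4 carries a hydrogen.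

The arene `N#C[c:5]1[cH:7][cH:4][c:9](-c2cccc(Cl)c2)[cH:6][c:2]1C#N` is a benzene ring of C5, C2, C6, C9, C4 and C7, in that sequence. C6 and C7 are each bonded there to two carbons and one hydrogen. The drawn double bonds C2-C5 and C4-C9 of the reactant are ring bonds of the arene, and so are the drawn single bonds C6-C2, C6-C9, C5-C7 and C7-C4.

Reaction energies are differences between the separate, relaxed molecules of the two sides; the energies are electronic, in the gas phase; one set of geometries, optimised at B3LYP-D3(BJ)/def2-SVP, serves both levels. This step's reaction energy reads 4.7 kcal/mol at B3LYP-D3(BJ)/def2-SVP and 7.0 kcal/mol at ωB97M-V/def2-TZVP; that is a shift of +2.3 kcal/mol. Among the 149 steps counted for this class, the median shift is +3.6 kcal/mol, with eight of ten between +2.4 kcal/mol and +5.3 kcal/mol; this step, one of those counted, lies under that span. On a further step of the class, the reaction energy at ωB97M-V/def2-TZVP is estimated as the one at B3LYP-D3(BJ)/def2-SVP plus 3.6 kcal/mol, usually to within 1.7 kcal/mol, that span's farthest reach from its median; what the margin covers is the shift's spread among the counted steps, not the error of either level. For this step the rule yields 4.7 kcal/mol plus 3.6 kcal/mol, that is 8.3 kcal/mol, against 7.0 kcal/mol at ωB97M-V/def2-TZVP, a gap of 1.3 kcal/mol, inside the margin; since the margin is the span's longer side, a step beyond the end nearer the median can still lie inside it.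

How often such an estimate holds was counted on some computed cases of the class; for further cases it may hold less often.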